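`FC(F)(F)c1ccc([N:1]=[N+:6]=[N-:9])cc1.C[CH:4]=[CH2:3]>>C[C@@H:4]1[N:1](c2ccc(C(F)(F)F)cc2)[N:6]=[N:9][CH2:3]1`

`FC(F)(F)c1ccc([N:1]=[N+:6]=[N-:9])cc1.COC(=O)[CH:4]=[CH2:3]>>COC(=O)[C@@H:4]1[N:1](c2ccc(C(F)(F)F)cc2)[N:6]=[N:9][CH2:3]1`

The pair shown is made of two reactions of a single class: from left to right as drawn, a 1,3-dipolar cycloaddition of an azide to an alkene each time.

The single change between the two reactions is the group on C4: the methyl member has a methyl group there, the methoxycarbonyl member a methoxycarbonyl group, attached through its carbonyl carbon. The left-hand side of each member holds two molecules. One is an aryl azide in both members: a chain of three nitrogens, N1, N6 and N9, with N1 on a benzene ring that bears a trifluoromethyl group para to it, N6 carrying a formal positive charge and N9 a formal negative charge. The other is a terminal alkene with the double bond C4-C3, where C3 is the methylene end. The right-hand side of each member is one molecule with a five-membered ring of C4, N1, N6, N9 and C3. Two bonds form: N1-C4 and N9-C3. N1-N6 drops to a single bond, and C4-C3 drops to a single bond. No pair of atoms bonded on the left-hand side is parted on the right-hand side, and the formal charges are gone. The changed group sits directly on C4, an atom whose bonds change, on both sides: on the left-hand side on an alkene carbon, on the right-hand side on a ring carbon bonded to N1 and C3.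

Both reaction energies are defined alike: the difference between the separate, relaxed molecules of the two sides, with the left-hand side subtracted; reaction energies are ranked with their signs, the more negative being the lower, and not ranked at 1.0 kcal/mol or less apart; the same structures, those optimised at B3LYP-D3(BJ)/def2-SVP, are used at both levels; what is compared throughout is the electronic reaction energy in the gas phase. The methyl member has a reaction energy of -29.3 kcal/mol at B3LYP-D3(BJ)/def2-SVP, the methoxycarbonyl member one of -26.9 kcal/mol; the difference comes to 2.4 kcal/mol, and the lower value belongs to the methyl member. The reaction energies at ωB97M-V/def2-TZVP are -31.9 kcal/mol (the methyl member) and -29.4 kcal/mol (the methoxycarbonyl member): a difference of 2.5 kcal/mol, and the methyl member lies lower. Subtracting the methyl member's reaction energy from the methoxycarbonyl member's gives the energy of a formal exchange: the methoxycarbonyl member's reaction forwards, the methyl member's backwards. On going from B3LYP-D3(BJ)/def2-SVP to ωB97M-V/def2-TZVP the reaction energy of the methyl member shifts by -2.6 kcal/mol, the one of the methoxycarbonyl member by -2.5 kcal/mol; with its sign, the difference is +2.4 kcal/mol before and +2.5 kcal/mol after the change, 0.1 kcal/mol apart. For 490 pairs from 505 reactions of the class, signs aside, the median is 2.9 kcal/mol for a reaction energy's shift and 0.4 kcal/mol for a difference's change, and 0.9 kcal/mol bounds the change in eight pairs out of ten; a lower member can be named at B3LYP-D3(BJ)/def2-SVP in 350 pairs: at ωB97M-V/def2-TZVP the same member is lower in 297, the other in 3, and the call is too close in 50; this pair was itself counted. If the pair is a new one of this class, carry the difference at B3LYP-D3(BJ)/def2-SVP over unchanged; eight times out of ten the difference at ωB97M-V/def2-TZVP lies within 0.9 kcal/mol of that; the ranking is kept in 297 of 350 ranked pairs; single reaction energies are shifted at least twice as much, 2.9 kcal/mol against 0.4 kcal/mol in the median; the counts compare one setting with the other and give no verdict on either level. This pair's own difference changes by 0.1 kcal/mol between the two settings, within the rule's 0.9 kcal/mol; the methyl member stays the lower member, at B3LYP-D3(BJ)/def2-SVP and at ωB97M-V/def2-TZVP.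

How often such an estimate holds was counted on some computed cases of the class; for further cases it may hold less often.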